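Two methoxy groups on one carbon, a methyl group on one end of a triple bond: those are the groups you can read off the reaction as drawn, `CO[C:1](OC)=[C:3]=O.C[C:4]#[CH:9]>>CO[C:1]1(OC)[C:3](=O)[CH:9]=[C:4]1C`. The step drawn here, read from left to right, is a [2+2] cycloaddition of a ketene with an alkyne to a cyclobutenone.

What are the two molecules? The one on the left is dimethoxyketene. C1 carries both methoxy groups through their oxygen atoms and is doubly bonded to C3. C3 has one other neighbour, an oxygen, and that bond is double as well, so two double bonds meet at C3. The one on the right is propyne. C4 carries the methyl group, C9 carries a hydrogen, and the triple bond joins these two carbons. Of the four reacting carbons, C9 is the one with a hydrogen on it.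

Which bonds change? Two bonds form, each between a carbon of the ketene and a carbon of the alkyne. C1-C4 forms, joining the carbon with the two methoxy groups to the carbon with the methyl group. C3-C9 forms, joining the carbon that holds the oxygen to the carbon with the hydrogen. C1-C3 drops to a single bond, and C9-C4 drops to a double bond. Does anything break? No bond breaks here, and the methoxy groups and the methyl group stay where they are drawn.

What is new in the product? A four-membered ring of carbon atoms, with a carbonyl group at C3 and the two methoxy groups on the saturated carbon C1.

Both barriers are electronic energies in the gas phase, counted from the separated molecules, on geometries from B3LYP-D3(BJ)/def2-SVP. At B3LYP/def2-SVP this step's barrier is 12.4 kcal/mol, at B3LYP-D3(BJ)/def2-SVP 6.7 kcal/mol: a move by -5.7 kcal/mol. The 70 steps of its class computed alike show -6.3 kcal/mol in the median for that change, eight of ten between -8.0 kcal/mol and -4.7 kcal/mol: this step lies inside that span. What to allow for on a next step of this class computed alike: 1.7 kcal/mol around the barrier at B3LYP/def2-SVP with the class's median added, as in eight of ten or more of these steps. This step's own sum, 6.1 kcal/mol, misses its barrier at B3LYP-D3(BJ)/def2-SVP by 0.6 kcal/mol: within the allowance; without the median added the miss is 5.7 kcal/mol; this step is one of the 70 steps counted.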